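`CC(=O)[C:7]#[N+:5][O-:6].CS/[CH:8]=[CH:9]/C`

Let us draw the ring of atoms in which the bonds change: C7, N5, O6, C9, C8, five atoms, and we go round it once before we ask anything of it. Three of them come from `CC(=O)[C:7]#[N+:5][O-:6]`. There C7 carries the acetyl group and is drawn with a triple bond to N5; N5 bears the formal positive charge, O6 the formal negative one. The other two come from `CS/[CH:8]=[CH:9]/C`, where C8 carries the methylthio group, C9 carries a methyl group, and the two are joined by a double bond drawn trans.

Now the product, `CS[C@H:8]1[C:7](C(C)=O)=[N:5][O:6][C@@H:9]1C`. Two new bonds close the ring: C7-C8 forms, and O6-C9 forms. Inside the ring, C7-N5 drops to a double bond, and C8-C9 drops to a single bond. So the carbon with the acetyl group ends up next to the carbon with the sulfur, and the oxygen ends up on the carbon with the methyl group.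

What do we want to know? How high is the climb? Where on the path does the transition state lie? How do the two new bonds stand at a point on the way up, and how do they stand once the energy has passed its top? And does the path show one stage or several?

We need two conventions on the board. For the energies, barriers are counted from the complex of the two partners; unless something else is named they are given in electronic energy, in the gas phase, at B3LYP-D3(BJ)/def2-SVP. For the bonds, bond orders are Wiberg bond orders in the IAO basis.

Now we walk the path from the reactant end. We stop at a point on the reactant side and look at the two gaps across the ring, the one between the two carbons and the one between oxygen and carbon: 26% into the stretch of the path in which the bonds change, the electronic energy at B3LYP-D3(BJ)/def2-SVP in the gas phase stands at 16.7 kcal/mol above the complex of the two partners; C7-C8 is 2.28 Å long (bond order 0.23), O6-C9 is 2.40 Å long (0.16).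

Next we ask where the top is. In the calculation, the transition state lies at 32% of the stretch of the path in which the bonds change, and judged by how far the bond changes have come, the transition state is early. The height there comes out as a 17.2 kcal/mol barrier in electronic energy above the complex of the two partners at B3LYP-D3(BJ)/def2-SVP in the gas phase. On the same geometries, the second level gives a 20.5 kcal/mol barrier in electronic energy above the complex of the two partners at ωB97M-V/def2-TZVP//B3LYP-D3(BJ)/def2-SVP in the gas phase.

Then the question of stages. As for the shape of the path, along the path the bonds change in one stage. For each new bond we can mark its midpoint: C7-C8 reaches half of its change at 45% of the stretch of the path in which the bonds change, and O6-C9 reaches half of its change at 55% of that stretch.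

What remains is the product side. We keep our eyes on the same two contacts and on where the energy stands relative to the complex: 73% into the stretch of the path in which the bonds change, the electronic energy at B3LYP-D3(BJ)/def2-SVP in the gas phase stands at 5.9 kcal/mol below the complex of the two partners; C7-C8 is 1.71 Å long (bond order 0.86), O6-C9 is 1.95 Å long (0.62).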